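`Clc1ccccc1[N:3]=[N+:1]=[N-:9].C[C:2](C)=[CH2:6]>>C[C:2]1(C)[N:3](c2ccccc2Cl)[N:1]=[N:9][CH2:6]1`

`C[N:3]=[N+:1]=[N-:9].C[C:2](C)=[CH2:6]>>C[N:3]1[N:1]=[N:9][CH2:6][C:2]1(C)C`

The pair shown is made of two reactions of a single class: from left to right as drawn, a 1,3-dipolar cycloaddition of an azide to an alkene each time.

One group is changed between the two reactions: the 2-chlorophenyl member carries a 2-chlorophenyl group on N3, and the methyl member carries a methyl group there. On the left-hand side of each reaction stand two separate molecules, an azide and an alkene. The azide is a chain of three nitrogens, N3, N1 and N9, drawn with a positive charge on N1 and a negative charge on N9. The alkene has a double bond between C2 and C6, with two methyl groups on C2 and two hydrogens on C6. On the right-hand side of each reaction stands one molecule, a five-membered ring of C2, N3, N1, N9 and C6, drawn with no formal charges. In both members, N3-C2 is a new bond and N9-C6 is a new bond; N3-N1 drops to a single bond and C2-C6 drops to a single bond. The changed group sits directly on N3 on both sides, and N3 is an atom whose bonds change. In the 2-chlorophenyl member the chlorine stands further off, on the carbon next to the one bonded to N3.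

Reactants and products keep the structures optimised at B3LYP-D3(BJ)/def2-SVP, at whichever level their energy is computed; a difference of 1.0 kcal/mol or less is too close to call; above that, the lower reaction energy is the more negative or less positive one; either member's reaction energy is a difference between the separate, relaxed molecules of the two sides: right-hand side less left-hand side; the four reaction energies are electronic energies, computed for the gas phase.

The 2-chlorophenyl member's reaction energy at B3LYP-D3(BJ)/def2-SVP amounts to -25.8 kcal/mol, the methyl member's to -27.8 kcal/mol, so that the methyl member lies 2.0 kcal/mol lower.

The reaction energies at B3LYP-D3(BJ)/def2-TZVP are -19.7 kcal/mol (the 2-chlorophenyl member) and -21.1 kcal/mol (the methyl member); the two differ by 1.4 kcal/mol, with the methyl member the lower.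

The methyl member's reaction energy less the 2-chlorophenyl member's equals the energy of an exchange on paper, in which the methyl member's reaction runs forwards and the 2-chlorophenyl member's backwards.

As the level changes, the 2-chlorophenyl member's reaction energy shifts by +6.1 kcal/mol, the methyl member's by +6.7 kcal/mol; with its sign, the difference is -2.0 kcal/mol before and -1.4 kcal/mol after the change, 0.6 kcal/mol apart.

Within the class (490 counted pairs from 505 reactions), the median shift of a reaction energy is 6.8 kcal/mol in size, the median change of a difference 0.4 kcal/mol; eight in ten differences change by 0.9 kcal/mol or less; for the 350 pairs that can be ranked at B3LYP-D3(BJ)/def2-SVP, the ranking at B3LYP-D3(BJ)/def2-TZVP is the same in 299, reversed in 1 and too close to call in 50; that count includes this pair.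

Looking ahead to the next pair of this class, the difference at B3LYP-D3(BJ)/def2-SVP serves as the estimate at B3LYP-D3(BJ)/def2-TZVP, to within 0.9 kcal/mol eight times out of ten; in 299 of the 350 ranked pairs the lower member stays the same; one reaction energy alone shifts by 6.8 kcal/mol in the median, at least double the 0.4 kcal/mol of a difference; the accuracy of either level is not what these counts test.

Held against that rule, this pair's difference changes by 0.6 kcal/mol, within the rule's 0.9 kcal/mol; the ranking is the same both times: the methyl member lies lower at B3LYP-D3(BJ)/def2-SVP and at B3LYP-D3(BJ)/def2-TZVP.

How often such an estimate holds was counted on some computed cases of the class; for further cases it may hold less often.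

B3LYP-D3(BJ)/def2-TZVP puts the reaction energies too high: on the same geometries ωB97M-V/def2-TZVP gives -30.5 kcal/mol for the 2-chlorophenyl member and -31.1 kcal/mol for the methyl member.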